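`CO[B:7](OC)[CH2:2][C:5]#[C:3]C(F)(F)F.FC(F)(F)[CH:8]=[O:9]`

Start with the ring of six reacting atoms, B7, C2, C5, C3, C8 and O9, in the step `CO[B:7](OC)[CH2:2][C:5]#[C:3]C(F)(F)F.FC(F)(F)[CH:8]=[O:9]>>CO[B:7](OC)[O:9][C@@H:8](C(F)(F)F)[C:3](C(F)(F)F)=[C:5]=[CH2:2]`. The step drawn here, read from left to right, is a propargylboration of an aldehyde, in which the far end of the triple bond takes the carbonyl carbon over a ring of six. Which bonds must change? Read the drawing: C3-C8 forms, B7-O9 forms and C2-B7 breaks, while C5-C2 rises to a double bond, C3-C5 drops to a double bond and O9-C8 drops to a single bond.

So how high is the barrier? One saddle point can carry several correct numbers. Which kind of energy are you quoting, and where does your count begin? Let us fix a convention: here the level is ωB97M-V/def2-TZVP//B3LYP-D3(BJ)/def2-SVP in the gas phase, energies are told in electronic energy and a barrier is measured from the separated molecules, save where something else is named. On that footing, the step has a barrier of 8.3 kcal/mol above the separated molecules, in electronic energy at ωB97M-V/def2-TZVP//B3LYP-D3(BJ)/def2-SVP in the gas phase.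

Now walk through the kinds of energy. Your next stop is a barrier of 9.0 kcal/mol above the separated molecules, in electronic energy with zero-point energy at ωB97M-V/def2-TZVP//B3LYP-D3(BJ)/def2-SVP in the gas phase. After that you reach a barrier of 8.3 kcal/mol above the separated molecules, in enthalpy at ωB97M-V/def2-TZVP//B3LYP-D3(BJ)/def2-SVP in the gas phase.

What is a free energy of activation? It is the height of the saddle point that enters the rate constant of the step. With the harmonic treatment, you find a barrier of 24.4 kcal/mol above the separated molecules, in free energy (harmonic, 1 atm) at ωB97M-V/def2-TZVP//B3LYP-D3(BJ)/def2-SVP in the gas phase. Turn to the low modes, and the calculation has a barrier of 24.3 kcal/mol above the separated molecules, in free energy (low modes after Grimme, 1 atm) at ωB97M-V/def2-TZVP//B3LYP-D3(BJ)/def2-SVP in the gas phase. What about the standard state? Here you meet a barrier of 22.4 kcal/mol above the separated molecules, in free energy (low modes after Grimme, 1 M) at ωB97M-V/def2-TZVP//B3LYP-D3(BJ)/def2-SVP in the gas phase.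

Where else can the count begin? The two partners can also sit together as a complex, and that minimum makes a second zero. From there, the step shows a barrier of 15.5 kcal/mol above the complex of the two partners, in electronic energy at ωB97M-V/def2-TZVP//B3LYP-D3(BJ)/def2-SVP in the gas phase. The same zero, taken with the low modes after Grimme, yields a barrier of 17.6 kcal/mol above the complex of the two partners, in free energy (low modes after Grimme, 1 atm) at ωB97M-V/def2-TZVP//B3LYP-D3(BJ)/def2-SVP in the gas phase. How far apart do the two zeros lie? Counted from the complex of the two partners the barrier in electronic energy at B3LYP-D3(BJ)/def2-SVP in the gas phase is 9.9 kcal/mol higher than counted from the separated molecules. One caution: in a basis of this size each partner borrows the other's basis functions once the two are close, which lowers the complex and the transition state by a few kcal/mol against the separated molecules (basis-set superposition).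

Where does the step lead? The path ends at `C=C=C([C@@H](OB(OC)OC)C(F)(F)F)C(F)(F)F`. It closes with a reaction energy of -46.0 kcal/mol between the minima at the two ends of the path, in electronic energy at ωB97M-V/def2-TZVP//B3LYP-D3(BJ)/def2-SVP in the gas phase. Its counterpart is a reaction energy of -47.2 kcal/mol between the minima at the two ends of the path, in electronic energy at B3LYP-D3(BJ)/def2-SVP in the gas phase.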